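At the reactant end of the path stand two partners. The diazo compound `CC[C:3](C)=[N+:1]=[N-:7]` carries a methyl and an ethyl group on C3; C3 is doubly bonded to N1, which bears the formal positive charge, and N1 is doubly bonded to the terminal N7, which bears the formal negative charge. The alkyne `C[C:4]#[C:2]c1ccccn1` has a triple bond between C4 and C2; C4 carries a methyl group, and C2 carries a pyridine ring, joined through the ring carbon next to the ring nitrogen. The reaction as drawn is `CC[C:3](C)=[N+:1]=[N-:7].C[C:4]#[C:2]c1ccccn1>>CC[C@:3]1(C)[N:1]=[N:7][C:4](C)=[C:2]1c1ccccn1`. As drawn, from left to right, this step is a 1,3-dipolar cycloaddition of a diazo compound to an alkyne.

The product `CC[C@:3]1(C)[N:1]=[N:7][C:4](C)=[C:2]1c1ccccn1` holds a five-membered ring made of C3, N1, N7, C4 and C2, in that sequence around the ring. Two bonds form: C3-C2 joins the substituted carbon of the diazo compound to the alkyne carbon that bears the pyridine ring, and N7-C4 joins the terminal nitrogen to the alkyne carbon that bears the methyl group. In the product, C3 is a ring carbon with four different neighbours: the methyl group, the ethyl group, N1 and C2. C2-C4 is triple in the alkyne and double in the product, and C3-N1 is double in the diazo compound and single in the product. The product carries no formal charges.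

The energy profile comes next. What follows is electronic energy at B3LYP-D3(BJ)/def2-SVP in the gas phase, with each barrier counted from the complex of the two partners, wherever nothing else is named. By bond order is meant the Wiberg bond order in the IAO basis. The two distances to read along the path are C3-C2 and N7-C4. In the calculation, at 4% of the stretch of the path in which the bonds change, the electronic energy at B3LYP-D3(BJ)/def2-SVP in the gas phase is 9.8 kcal/mol above the complex of the two partners, with C3-C2 at 2.68 Å (bond order 0.06), N7-C4 at 2.58 Å (0.07). Where does the transition state lie? The transition state comes at 33% of the stretch of the path in which the bonds change. How high does it stand? The calculation gives a barrier of 15.6 kcal/mol in electronic energy above the complex of the two partners at B3LYP-D3(BJ)/def2-SVP in the gas phase. Beside it stands a barrier of 17.0 kcal/mol in electronic energy above the complex of the two partners at ωB97M-V/def2-TZVP//B3LYP-D3(BJ)/def2-SVP in the gas phase. How far have the two forming bonds come there? At the transition state the two forming bonds stand, on average, at 25% of their change in bond order; under 40% counts as early and over 60% as late, so it is early; the per cent of the stretch measures something else, the place on the way. The path has a single stage.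

On the product side of the barrier, the atoms to look at are again C3 and C2, and N7 and C4. Along the computed path, at 75% of the stretch of the path in which the bonds change, the electronic energy at B3LYP-D3(BJ)/def2-SVP in the gas phase is 12.0 kcal/mol below the complex of the two partners, with C3-C2 at 1.82 Å (bond order 0.79), N7-C4 at 1.77 Å (0.79). By the calculation, from the point at 75% of that stretch the energy has 38.4 kcal/mol yet to fall to the minimum at the product end of the path. The step has a reaction energy that comes to -50.4 kcal/mol in electronic energy between the minima at the two ends of the path at B3LYP-D3(BJ)/def2-SVP in the gas phase.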